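An acetyl group and an ether tether are what sit on the reacting atoms of `CC(=O)/[CH:2]=[CH:5]/COC/[CH:1]=[CH:8]/[CH:3]=[CH2:7]>>CC(=O)[C@@H:2]1[CH2:7][CH:3]=[CH:8][C@H:1]2COC[C@H:5]21`. As drawn, from left to right, this step is an intramolecular Diels-Alder reaction. The reactant is a single open chain. At one end stands the acetyl group, whose carbonyl carbon is bonded to C2. C2 carries one hydrogen and is doubly bonded to C5, which also carries one hydrogen. C5 bears a methylene group, that methylene is bonded to the ether oxygen, and a second methylene on the other side of the oxygen is bonded to C1. C1 is doubly bonded to C8, C8 is singly bonded to C3, and C3 is doubly bonded to the terminal methylene carbon C7. C1, C8, C3 and C7 thus make up the diene, with the tether on its end C1 and only hydrogen on C8, C3 and C7. C2 and C5 make up the dienophile, with the acetyl group on C2 and the tether on C5. Three atoms link C5 to C1: methylene, oxygen, methylene. Two bonds form: C7-C2 forms between the methylene end of the diene and the acetyl-bearing carbon, and C1-C5 forms between the two tethered carbons. C2-C5 drops to a single bond, C7-C3 drops to a single bond, C8-C1 drops to a single bond, and C3-C8 rises to a double bond. The product is bicyclic: a new six-membered carbocycle, with its one double bond at C3-C8, shares C1-C5 with a new five-membered ring that holds the oxygen and both tether methylenes. C2 now bears the acetyl group and one hydrogen, C7 is a ring methylene, and C1 and C5 are ring-fusion carbons with one hydrogen each. Counted from the reactant at its lowest located minimum: electronic energies, gas phase, geometries from B3LYP-D3(BJ)/def2-SVP throughout. Between B3LYP/def2-SVP and B3LYP-D3(BJ)/def2-SVP this step's barrier moves by -8.0 kcal/mol: from 26.7 kcal/mol to 18.7 kcal/mol. The 329 steps of its class computed alike show -7.3 kcal/mol in the median for that change, eight of ten between -9.0 kcal/mol and -4.6 kcal/mol: this step lies inside that span. Add the class's median to a barrier at B3LYP/def2-SVP: in eight of ten or more of these steps the sum lay within 2.7 kcal/mol of the barrier at B3LYP-D3(BJ)/def2-SVP; on a next step of the class allow for as much. For this step the sum is 19.4 kcal/mol and the barrier at B3LYP-D3(BJ)/def2-SVP 18.7 kcal/mol: 0.7 kcal/mol apart, within the allowance.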